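The bonds to be made and broken can be read off this drawing: `C[S@:7]([CH2:8][CH3:2])=[N:6]S(=O)(=O)CC#N>>[CH2:2]=[CH2:8].C[S:7][NH:6]S(=O)(=O)CC#N`. As drawn, from left to right, this step is a syn elimination of a sulfilimine over five centres, the nitrogen taking the beta hydrogen, giving an alkene and a sulfenamide. The bond to make is H2-N6, and the bonds to break are H2-C2 and C8-S7. The five centres are C2, H2, N6, S7 and C8. On the left stands a single molecule, the sulfilimine `[CH3:2][CH2:8][S@@:7](C)=[N:6]S(=O)(=O)CC#N`. Its S7 carries a methyl group and an ethyl group and is double-bonded to N6, and the drawing gives S7 a defined configuration. The ethyl group is joined to S7 through the methylene carbon C8, and C2 is its methyl end, the carbon that holds H2. N6 carries a sulfonyl group, whose sulfur bears two oxygens and a methylene carbon with a cyano group on it. On the right stand two molecules. One is ethylene, `[CH2:2]=[CH2:8]`, built from C2 and C8. C2-C8 rises to a double bond, and N6-S7 drops to a single bond. The other is the sulfenamide `C[S:7][NH:6]S(=O)(=O)CC#N`. S7 has two neighbours in this molecule, the methyl carbon and N6, and N6 has three: S7, the former H2 and the sulfonyl sulfur. The energies are electronic, in the gas phase; by reaction energy is meant the difference between the separate, relaxed molecules of the two sides; the geometries come from B3LYP-D3(BJ)/def2-SVP and stay the same at both levels. This step's reaction energy reads -2.1 kcal/mol at B3LYP/def2-SVP and 4.7 kcal/mol at B3LYP-D3(BJ)/def2-SVP; that is a shift of +6.8 kcal/mol; the two levels give the reaction energy opposite signs. For this class (39 counted steps), the median shift is +6.6 kcal/mol and eight of ten fall between +5.8 kcal/mol and +9.8 kcal/mol; this step, one of those counted, lies inside that span. For a further step of this class, add 6.6 kcal/mol to its reaction energy at B3LYP/def2-SVP to estimate the one at B3LYP-D3(BJ)/def2-SVP, give or take 3.2 kcal/mol, that span's farthest reach from its median; the margin is on the shift between the two levels alone, not on how accurate either level is. This step by the rule: -2.1 kcal/mol plus 6.6 kcal/mol comes to 4.5 kcal/mol; the calculation at B3LYP-D3(BJ)/def2-SVP has 4.7 kcal/mol; the difference, 0.2 kcal/mol, is inside the margin.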